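What can be read off the drawing before any number is asked for? The reactant `C#[C:6][CH2:9][N:4]1C[CH2:8]1` is a three-membered ring of one nitrogen and two carbons. N4 carries a methylene group, C9, and C9 is joined to C6, the inner carbon of a terminal alkyne. C8 is a ring carbon next to N4 and bears the hydrogen H8. With labels the step is `C#[C:6][CH2:9][N:4]1C[CH2:8]1>>C1[N+:4]([CH2-:9])=[CH:8]1.C#[CH:6]`. C6-H8 forms, C6-C9 breaks and C8-H8 breaks. The products are the alkyne `C#[CH:6]` and `[CH2-:9][N+:4]1=[CH:8]C1`, which keeps the small ring and is drawn with a positive charge on N4 and a negative charge on C9. The reacting atoms H8, C8, N4, C9 and C6 make up a ring of five atoms at the transition state.

What would one expect from this alone? The forecaster reasoned that the ring product would be costly, since a double bond inside a three-membered ring and a carbanion beside a cationic nitrogen should both be expensive, mistakenly taking the carbanion to be bare with nothing to spread the charge, which in this azomethine ylide is shared between C9 and C8. It also thought that the alkyne carbon should be a poor receiver of a hydrogen from what it mistook for an unactivated saturated carbon, though C8 is α to the amine nitrogen. The forecaster concluded that the barrier should be very high and that the transition state should be late. The forecaster argued that the hydrogen would have to arrive at C6 before the carbon-carbon bond could let go, because the opposite sequence would create separated charges with no compensation. It therefore expected a path in two stages through one saddle.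

What must be fixed before any number can be trusted? The conventions come first: energies are given in electronic energy at B3LYP-D3(BJ)/def2-SVP in the gas phase, unless something else is named, and a barrier is counted from the minimum at the reactant end of the path. For the bonds, charges are IAO charges and bond orders are Wiberg bond orders in the IAO basis.

Where does the top of the path lie, and where do the three bonds stand there? The calculation gives the answer in one point: at 58% of the stretch of the path in which the bonds change the electronic energy at B3LYP-D3(BJ)/def2-SVP in the gas phase is 75.6 kcal/mol above the minimum at the reactant end of the path, with C6-H8 at 1.19 Å (bond order 0.71), C6-C9 at 2.15 Å (0.33), C8-H8 at 1.71 Å (0.24). On the position, the blind forecast that the transition state would be late holds: judged by how far the bond changes have come, the transition state is late.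

How high is that, stated as a barrier? The calculation gives a barrier of 75.6 kcal/mol in electronic energy above the minimum at the reactant end of the path at B3LYP-D3(BJ)/def2-SVP in the gas phase. Does a second level say something else on the same geometry? There the calculation gives a barrier of 84.0 kcal/mol in electronic energy above the minimum at the reactant end of the path at ωB97M-V/def2-TZVP//B3LYP-D3(BJ)/def2-SVP in the gas phase. On the height, the blind forecast of 66.0 kcal/mol for the barrier in electronic energy above the minimum at the reactant end of the path at B3LYP-D3(BJ)/def2-SVP in the gas phase came out 9.6 kcal/mol too low.

The next thing to look at is the hydrogen itself, which leaves one carbon and arrives at another. Do these two events keep pace? According to the calculation, along the path C6-H8 and C8-H8 change together. And the carbon-carbon bond relative to the arriving hydrogen? On the sequence, the blind forecast that C6-H8 would change before C6-C9 along the path has the numbers leaning for it: they put C6-H8 ahead at the transition state, though not by enough on every measure for a firm call. On the form of the path, the forecast that the path would run in two stages does not hold: the path has a single stage.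

What remains to be known is where the atoms stand once the changes are over, and what the energy is there. The calculation finds that at 100% of the stretch of the path in which the bonds change the electronic energy at B3LYP-D3(BJ)/def2-SVP in the gas phase is 68.0 kcal/mol above the minimum at the reactant end of the path, with C6-H8 at 1.10 Å (bond order 0.86), C6-C9 at 2.60 Å (0.07), C8-H8 at 2.00 Å (0.08).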